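`Clc1cc[c:2]([NH:5][C:7](=[O:1])[C:6](c2c[nH]c3ccccc23)=[O:4])cc1`

Both sides of this step carry the same atoms in the same bonds: a chlorophenyl ring on N5, the carbonyl C7-O1 joined to the ketone C6-O4, and an indole ring on C6.

`Clc1cc[c:2]([NH:5][C:7](=[O:1])[C:6](c2c[nH]c3ccccc23)=[O:4])cc1`

The part that moves is C7-N5, the link between the carbonyl carbon and the nitrogen, and everything else in the note hangs on that single hinge. What happens here is a rotation about the carbon-nitrogen bond of an N-aryl amide. C2 and H5 trade places: C2 is on the side of O1 at the start, H5 at the end. On the calculation behind these figures, one line is enough. A neural network potential, OrbMol v2, did the calculation.

Before any calculation, a forecaster looked at the drawing alone and began from the amide link. The forecaster took C7-N5 to hold partial double-bond character from the nitrogen lone pair feeding into the carbonyl at C7, and reasoned that turning the bond breaks that overlap and sets the barrier. Against a plain amide, the chlorophenyl ring on N5 seemed likely to compete for the lone pair, weaken the resonance and lower the barrier, while the ketone at C6 seemed likely to make C7 more electron-poor and raise it somewhat. The forecaster also counted the weak contact between H5 and O4 at the start, lost on turning, as a further small addition to the climb. For the end, the forecaster pictured the aryl group pressed against the ketone and indole side, its ring forced out of the amide plane, with H5 beside O1 for no gain, and judged that this costs more than a simple anilide pays. At the saddle point, the forecaster saw the nitrogen turning pyramidal and the lone pair leaving the carbonyl, with C7-N5 stretching toward a single bond.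

Read electronic energy, gas phase, counted from the starting form. The calculation gives a climb of 24.5 kcal/mol to the saddle point. Only one starting conformer was followed. The guess for the barrier, 16.0 kcal/mol, lay 8.5 kcal/mol too low. The step ends 7.9 kcal/mol above its start. The forecast of 5.0 kcal/mol for end minus start was 2.9 kcal/mol too low. From that end form the molecule faces a return barrier of 16.6 kcal/mol.

The shape tells the rest of the story. C7-N5 is 1.35 Å at the start, 1.44 Å at the saddle point and 1.36 Å at the end. The forecast of 1.43 Å for the axis at the saddle point was 0.01 Å too short. At the start the total of the bond angles around N5 is 360°, at the saddle point about 340°, at the end 360°. At the start the dihedral angle O1-C7-N5-H5 is about 180°, at the saddle point 70°, at the end about 5°. The torsion angle O1-C7-N5-C2 moves from about 0° through -60° at the saddle point to about -170°. At the saddle point both groups on N5 lean toward O1, one on each face of the carbonyl plane. C7-O1 moves from 1.22 Å through 1.20 Å at the saddle point to 1.22 Å. C7-C6 goes from 1.55 Å at the start to 1.54 Å at the saddle point and to 1.54 Å at the end. What becomes of the contact between H5 and O4? The distance H5···O4 reads 3.6 Å at the saddle point, against 2.1 Å at the start and 3.8 Å at the end. A turn about N5-C2 comes with the motion. The group joined through C7-C6 turns as well, and the twist about C7-C6 (zero when flat) is about 0° at the start, about 45° at the saddle point and about 50° at the end. The bond can also turn with the nitrogen pyramid inverted; that saddle point was not computed. The route described here is the one in hand. The potential imitates ωB97M-V/def2-TZVPD.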